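`Cl[C:8]#[N+:4][O-:9].CC(=O)OC[CH:3]=[C:5](C)C`

Student: When the chloro nitrile oxide adds to the alkene of this allylic acetate, how do I follow the two new bonds along the path, and how high is the climb?

Tutor: Start with the ring of atoms in which the bonds change. It has five members: C8, N4 and O9 come from `Cl[C:8]#[N+:4][O-:9]`, and C3 and C5 come from `CC(=O)OC[CH:3]=[C:5](C)C`. Going round, C8 is bonded to N4, N4 to O9, and C3 to C5; the two gaps in the ring are C8-C3 and O9-C5. The product, `CC(=O)OC[C@@H:3]1[C:8](Cl)=[N:4][O:9][C:5]1(C)C`, has both gaps filled. Two bonds form: C8-C3 forms between the carbon that carries chlorine and the alkene carbon that carries the acetoxymethyl group, and O9-C5 forms between the oxide oxygen and the alkene carbon that carries two methyl groups. Inside the partners, C8-N4 drops to a double bond from the triple bond as drawn, and C3-C5 drops to a single bond. N4 and O9 carry formal charges in the nitrile oxide and are drawn neutral in the product.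

That leaves several questions open. How do the bonds change along the path? Where on the path does the transition state lie? How high is the barrier?

We need two conventions for what comes next. On energies, unless something else is named, an energy here is an electronic energy at B3LYP-D3(BJ)/def2-SVP in the gas phase, and a barrier is counted from the complex of the two partners. On bonding, the bond orders are of Wiberg's kind, in the IAO basis.

Now walk the path from the reactant end. Look at the two gaps of the ring and at the energy near the start of the stretch: 2% into the stretch of the path in which the bonds change, the electronic energy at B3LYP-D3(BJ)/def2-SVP in the gas phase stands at 9.4 kcal/mol above the complex of the two partners; C8-C3 is 2.60 Å long (bond order 0.06), O9-C5 is 2.65 Å long (0.05).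

On the shape of the path, along the path the bonds change in one stage.

Next, look for the top of the profile. In the calculation, the transition state lies at 25% of the stretch of the path in which the bonds change. As for its character, judged by how far the bond changes have come, the transition state is early.

Beyond the top, keep your eye on the same two distances and their bond orders near the middle of the stretch: 48% into the stretch of the path in which the bonds change, the electronic energy at B3LYP-D3(BJ)/def2-SVP in the gas phase stands at 6.2 kcal/mol above the complex of the two partners; C8-C3 is 2.02 Å long (bond order 0.57), O9-C5 is 2.22 Å long (0.38).

You may also ask where each new bond reaches its midpoint. For the carbon-carbon bond, C8-C3 is half changed at 43% of the stretch of the path in which the bonds change. For the oxygen-carbon bond, O9-C5 is half changed at 54% of that stretch.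

What remains is the height of the climb. The path itself has a 12.6 kcal/mol barrier in electronic energy above the complex of the two partners at B3LYP-D3(BJ)/def2-SVP in the gas phase. A single-point energy on the same geometries yields a 15.7 kcal/mol barrier in electronic energy above the complex of the two partners at ωB97M-V/def2-TZVP//B3LYP-D3(BJ)/def2-SVP in the gas phase.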